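How close can someone get to the barrier and the transition state of a reaction by looking only at the drawn structures?

Let us take one case and start where the forecaster stood. It could see the structures, the bonds that change, the level and the medium, and it could see no number from the calculation. This is the reaction it had in view: `OC[OH:2].C#[C:8][C:6]#C>>C#[C:6][O:2]CO.C#[CH:8]`. Partner A is `OC[OH:2]`, which bears O2 and H2, and partner B is `C#[C:8][C:6]#C`, which bears C6 and C8.

Read the drawing before anything else. In partner A, O2 carries H2, and the same oxygen is joined to the central carbon. In partner B, C6 and C8 are the two inner carbons of the chain, joined by a single bond, and each of them keeps a triple bond to its end carbon. On the right, C6 bears O2 and C8 bears the former H2. So two bonds break, O2-H2 and C6-C8, and two bonds form, O2-C6 and H2-C8. The atoms O2, H2, C8 and C6 make up a ring of four atoms at the transition state.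

Now the forecaster's reasoning. The forecaster pictured all four atoms moving in one concerted motion. The forecaster reasoned that C6-C8 would be unusually short and strong for a single bond. It reasoned that the oxygen-hydrogen bond would be strong as well. The forecaster thought that the oxygen would be a modest nucleophile toward a carbon with no polarization to help it. It argued that a hydrogen bridging two atoms in so small a ring would give poor overlap. The forecaster concluded that two strong bonds breaking in so tight an array should make the step costly. The forecaster expected a late transition state because the product side should lie uphill and C6-C8 should be almost severed before the oxygen could bind. It expected H2 to be well transferred toward C8 by then, and it expected O2-C6 to be still clearly longer than a formed bond. It guessed a figure for the barrier and a length for each new bond.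

Now to the calculation, with the hydrogen as our starting point. The path opens with O2-H2 measuring 0.97 Å at the reactant end of the path. The optimised saddle point has O2-H2 measuring 1.36 Å at the transition state. The new bond to the hydrogen comes out with H2-C8 measuring 1.34 Å. The forecast of 1.35 Å for H2-C8 is 0.01 Å longer than the calculated value and counts as a hit.

Turn to the new bond at the oxygen, where the computed structure has O2-C6 measuring 1.46 Å. The forecast of 1.85 Å for O2-C6 is 0.39 Å longer than the calculated value. The carbon chain, meanwhile, runs from C6-C8 measuring 1.37 Å at the reactant end of the path to C6-C8 measuring 1.51 Å at the transition state.

Lengths are one measure of a bond, and there is a second one. Bond orders are Wiberg bond orders in the IAO basis and charges are IAO charges, at B3LYP-D3(BJ)/def2-SVP. At the saddle point, the bond order of O2-C6 at the transition state, 0.84, is larger than that of H2-C8, 0.41, and the bond order of C6-C8 at the transition state, 0.92, is larger than that of O2-H2, 0.34. Set against the end of the path, O2-C6 has covered 73% of the way to its product bond order at the transition state, and O2-H2 has covered 60% of the way to its product bond order. For the other pair, H2-C8 has covered 45% of the way to its product bond order, and C6-C8 has covered 24% of the way to its product bond order. The four forming and breaking bonds have made 50% of their change in bond order on average. On the place of this point along the path, the blind forecast that the transition state would be late does not hold: the transition state is central.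

The path runs in two stages through a single transition state, with no minimum between them. As for the sequence, along the path O2-C6 changes before O2-H2, and along the path O2-H2 and H2-C8 change together. Along the path H2-C8 changes before C6-C8. So the forecaster's guess that C6-C8 would be almost severed before the oxygen could bind does not hold.

Charge moves between the molecules as well. Partner A has given up 0.25 e of charge at the transition state, and partner B has taken up 0.25 e of charge at the transition state. O2 starts with a charge of -0.54 e on O2 at the reactant end of the path and then has a charge of -0.34 e on O2 at the transition state. C8 starts with a charge of -0.02 e on C8 at the reactant end of the path and then has a charge of -0.16 e on C8 at the transition state.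

That leaves the cost, which is what you asked about. What follows is electronic energy at ωB97M-V/def2-TZVP on geometries from B3LYP-D3(BJ)/def2-SVP in the gas phase wherever nothing else is named, with each barrier counted from the complex of the two partners. Each partner pays to reach its shape at the saddle point, and the electronic distortion energy of partner A at B3LYP-D3(BJ)/def2-SVP in the gas phase, 61.8 kcal/mol, is larger than that of partner B, 53.3 kcal/mol. The 61.8 kcal/mol of electronic energy to distort partner A, the 53.3 kcal/mol of electronic energy to distort partner B and the electronic interaction energy of -35.9 kcal/mol between them add up to the barrier of 79.2 kcal/mol in electronic energy above the separated molecules at B3LYP-D3(BJ)/def2-SVP in the gas phase.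

The figure for your question is a barrier of 92.9 kcal/mol in electronic energy above the complex of the two partners at ωB97M-V/def2-TZVP//B3LYP-D3(BJ)/def2-SVP in the gas phase. The blind forecast of 80.0 kcal/mol for the barrier in electronic energy above the complex of the two partners at ωB97M-V/def2-TZVP//B3LYP-D3(BJ)/def2-SVP in the gas phase lies 12.9 kcal/mol under the calculated value.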